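Question: in the step `CC[C:1](=[O:6])/[CH:4]=[C:5](/C)[O:9][C:2](=O)CC#N>>CC/[C:1]([O:6][C:2](=O)CC#N)=[CH:4]/[C:5](C)=[O:9]`, which bonds change, and how high is the barrier?

On the left, C1 is a ketone carbon: it carries an ethyl group and the doubly bonded O6, and its third neighbour is the alkene carbon C4, which holds one hydrogen. C4 is doubly bonded to C5, and C5 carries a methyl group and the singly bonded O9. O9 is an ester oxygen: it links C5 to C2, the carbonyl carbon of an acyl group whose other end is a methylene bearing the cyano group. The chain O6, C1, C4, C5, O9 therefore joins two oxygens through three carbons, one of them a ketone oxygen and the other the holder of the acyl group.

On the right, the same acyl group stands on O6. C1 now carries the ethyl group, O6 and a double bond to C4, and C5 carries the methyl group and the doubly bonded O9. Read from the two drawings, the acyl group has passed from O9 to O6, so O6-C2 forms and O9-C2 breaks. The alkene and the ketone have exchanged places along the chain. The ketone carbon bore the ethyl group on the left and bears the methyl group on the right, and the ester end has made the opposite exchange. No hydrogen changes its place. C2 keeps its own carbonyl oxygen and its methylene, and the cyano group stands at the far end of the acyl group on both sides.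

No structure was relaxed in a solvent: each number there rests on single points at the gas-phase geometries and is set against the gas phase; energies are electronic, at B3LYP-D3(BJ)/def2-SVP, the barrier counted from the minimum at the reactant end of the path; 0.5 kcal/mol or less counts as about the same. The calculation gives the transfer of the acyl group from O9 to O6 a barrier of 10.7 kcal/mol in the gas phase. Acetonitrile lowers the barrier by 0.9 kcal/mol in the conductor-like model and lowers it by 1.0 kcal/mol in SMD. Toluene lowers the barrier by 0.5 kcal/mol in the conductor-like model and lowers it by 0.5 kcal/mol in SMD: both count as about the same as in the gas phase. Acetonitrile and toluene leave the barrier about where the other does, 0.4 kcal/mol apart, both in the conductor-like model. Charges are IAO charges. The labelled atoms are the ketone carbon C1 and its oxygen O6, the alkene carbons C4 and C5, the ester oxygen O9 and the acyl carbon C2: at them O6-C2 forms, O9-C2 breaks, C1-C4 rises to a double bond, C5-O9 rises to a double bond, O6-C1 drops to a single bond and C4-C5 drops to a single bond. The labelled atoms bear about as much charge, whatever its sign, at the transition state as at the reactant end of the path. Of every 100 steps computed alike whose labelled atoms bear about as much charge, signs aside, at the transition state, acetonitrile in the conductor-like model lowers the barrier in 51, leaves it about the same in 33 and raises it in 16: this step is one of the 51 with the lower barrier; in SMD acetonitrile lowers this step's barrier.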